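The first reaction is `C/[C:14](=[N:9]/[CH:4]=[O:11])[NH2:10]>>[O+:11]#[C-:4].C[C:14]#[N:9].[NH3:10]`, and the second reaction is `C[CH2:6][C@@:1](C)(N)[CH2:2][CH:7]=O>>C[C:1](N)=[CH2:2].C[CH2:6][CH:7]=O`. Each drawing has one molecule on the left of the arrow and several on the right: three in the first reaction, two in the second reaction. Every atom on the right already stands on the left, and no reagent joins in from outside.

Take the first reaction. Its reactant is a short open chain of six heavy atoms. A methyl group sits on C14. C14 also carries an amino group, whose nitrogen is N10, and a double bond to N9. N9 is bonded on to C4, the carbon of a formyl group, and C4 holds the hydrogen H4 and a double bond to O11. The molecule thus has an amino group at one end and a formyl group at the other, with C14, N9 and C4 as the line between them.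

Now follow the atoms. H4 leaves C4 and ends on N10: N10-H4 forms and C4-H4 breaks. C14-N10 breaks too, and N10 parts from the chain. C4-N9 breaks, and the formyl carbon parts from the chain as well. Three bonds break and one forms, and all of these changes belong to the same step.

Three molecules are left at the end. N10, with its two old hydrogens and the former H4, is ammonia. C4 and O11 are carbon monoxide: C4-O11, drawn double in the reactant, is drawn triple there, with a formal minus on C4 and a formal plus on O11. C14 and N9, with the methyl group still in place, are acetonitrile: C14-N9, drawn double in the reactant, is drawn triple there, and the molecule ends in a cyano group that was absent at the start. At the transition state five of the six named atoms, H4, C4, N9, C14 and N10, form a ring, and C4-O11 lies outside it.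

All barriers here stand at ωB97M-V/def2-TZVP on geometries from B3LYP-D3(BJ)/def2-SVP in the gas phase; each barrier is counted from the minimum at the reactant end of the path. Temperature 298.15 K; zero-point and thermal terms from a frequency calculation at B3LYP-D3(BJ)/def2-SVP. From electronic energy to free energy, the first reaction's barrier in kcal/mol reads 65.3 (electronic energy), 61.6 (zero-point energy added), 61.4 (enthalpy), 62.4 (free energy, harmonic, 1 atm), 61.9 (free energy, low modes after Grimme, 1 M).

Turn to the second reaction. Its reactant is an open chain as well, now of eight heavy atoms. C1 is a stereocentre with four different groups on it: a methyl group, an amino group, an ethyl group whose methylene carbon is C6, and the methylene carbon C2. C2 is bonded to C7, the carbon of a formyl group at the end of the chain.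

Here the ethyl group changes partners. C1-C6 breaks, C2-C7 breaks, and C6-C7 forms, and C1-C2 rises to a double bond in the same step. Two bonds break and one forms, and at the transition state C1, C2, C7 and C6 form a ring of four atoms.

Two molecules are left at the end. One holds C1 and C2: an amine on a carbon-carbon double bond, with the methyl group and the amino group still on C1 and a methylene end at C2. The other holds the ethyl group, now on C7, and the formyl group, which keeps its oxygen and its hydrogen: propanal. C1 is a stereocentre no longer, and every hydrogen in the molecule stays on the atom that held it at the start.

For the second reaction, in kcal/mol: 70.1 in electronic energy, 68.0 with zero-point energy, 67.7 as an enthalpy, 68.6 as a free energy (harmonic, 1 atm), 68.4 as a free energy (low modes after Grimme, 1 M).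

Back at the left of each arrow, there is one reactant and no partner. A move of the standard state from 1 atm to 1 M changes neither free-energy barrier: one species goes in and one saddle point comes out in each reaction. What is left of the last step once the standard state is set aside, about -0.5 in the first reaction and about -0.3 kcal/mol in the second, is the low modes' treatment after Grimme.

The two reactants share some features. Both are open chains without a ring, and both bear an amino group and a formyl group. Both also come apart in one step, with a ring of reacting atoms at the transition state: five atoms in the first reaction, four in the second reaction.

Beyond that the drawings part. The first chain holds two nitrogen atoms, one of them inside the chain, while the second holds one nitrogen atom, on a branch. N9 stands in the middle of the chain at the start and at the end of acetonitrile at the finish. The changing bonds in the first reaction join carbon to nitrogen, carbon to oxygen, carbon to hydrogen and nitrogen to hydrogen; those of the second reaction all join carbon to carbon. The formyl group of the first reaction is stripped down to carbon monoxide, while the formyl group of the second reaction survives whole and gains a new neighbour. The amino group of the first reaction leaves as ammonia, while that of the second reaction stays on its carbon. The second reactant has a stereocentre and the first has none. The first reaction ends in three molecules, with a triple bond in two of them; the second ends in two molecules, each with one double bond.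

With the two reactions side by side, one or more of the bonds that form or break in the first reaction end at a hydrogen atom, in the second reaction none does; both start from one molecule and end as more than one; the two are paired because their electronic barriers lie within 5.0 kcal/mol, their heavy atoms within three, they share no molecule and are not of one class.

The second reaction's barrier is the higher in both: by 4.8 kcal/mol in electronic energy and by 6.5 kcal/mol in free energy (low modes after Grimme, 1 M), a gap wider by 1.7 kcal/mol. Step by step, the first reaction's barrier less the second's changes by -1.6 with zero-point energy, by +0.1 on the way to enthalpy, by +0.1 on the way to free energy and by -0.3 kcal/mol in the last step: together -1.7 kcal/mol, from -4.8 kcal/mol in electronic energy to -6.5 kcal/mol in free energy (low modes after Grimme, 1 M); a plus raises the first reaction's barrier against the second's. No other step moves the gap as far as zero-point energy does; among pairs of this kind (a hydrogen at the changing bonds in one reaction alone; both from one molecule to more than one) drawn as this one is, computed alike, in which one step leads at all, it is that step in 81 of every 100. With zero-point energy the first reaction's barrier changes by -3.7 and the second reaction's by -2.1 kcal/mol: the lower step, by 1.6 kcal/mol, is the first reaction's.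

C4-H4 breaks at the formyl end of the chain, the end opposite the methyl group on C14. In the calculation, the first reaction has six modes above 2,500 cm-1 in the reactant and five at the saddle point; the second has thirteen and thirteen; in both the first count equals the number of bonds to hydrogen atoms; in the first reaction one bond to hydrogen breaks, C4-H4, and one such mode is missing at the saddle point; in the second reaction none breaks and none is missing. Across the bonds to hydrogen and everything else in the two molecules, the first reaction's zero-point step has -4.4 from the modes above 2,500 cm-1 and +0.7 kcal/mol from all other modes together, the second's +0.1 and -2.2 kcal/mol: the part of the modes above 2,500 cm-1 is the lower in the first reaction, by 4.5 kcal/mol.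

For the pair at hand, with its formyl hydrogen H4 on one side, the zero-point step is the lower where a hydrogen is among the atoms whose bonds form or break, as in 82 of 100 pairs of this kind; here every pair of the kind is counted, whichever step leads, and only the two zero-point steps are compared. Stretches of bonds to hydrogen make up the modes above 2,500 cm-1; the first reaction's saddle point has one such stretch fewer than the reactant, that of the bond to hydrogen that breaks, and that stretch's zero-point energy comes off the barrier; the modes above 2,500 cm-1 put 4.5 kcal/mol between the two zero-point steps, and all other modes together take back 2.9 kcal/mol of it.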